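What could the forecaster see? Two drawn structures, the list of bonds that change, and the question asked. What could it not see? Any number from the calculation. I start where it started.

The reactant is `[H]/N=[CH:7]/[O:3]N/[N:8]=[N:2]\C`. The product is `[H]/N=[CH:7]/[N+:8](N[O-:3])=[N:2]/C`. I read the atoms off. C7 is the carbon of the imine group, and it carries a hydrogen. In the reactant C7 is bonded to O3. O3 is bonded to an amino nitrogen, and that nitrogen is bonded to N8. N8 is doubly bonded to N2, which bears the methyl group. In the product C7 sits on N8. So C7-N8 forms and C7-O3 breaks. The amino nitrogen keeps both its neighbours. As drawn, N8 ends with a formal positive charge and O3 with a formal negative one. The reacting atoms form a ring of four atoms at the transition state.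

Now the forecaster's line of thought. The forecaster pictured a carbon passing from oxygen to nitrogen in a single motion through that small ring. It reasoned that such a ring would be costly to reach. The forecaster thought that the oxygen lone pair would share in the neighbouring imine double bond, so that the bond from C7 to O3 should resist stretching. On both counts it expected a demanding climb. The forecaster argued that a product with separated charges and nothing around it to steady them should lie above the reactant. From that it inferred that the saddle point would come late and would look like the product. The forecaster concluded that the new bond to N8 should already be fairly short there, and that the bond to O3 should be clearly stretched yet still present.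

I commit to the geometry before anything else. How long is the bond to oxygen at the start? The optimised reactant has C7-O3 measuring 1.37 Å at the reactant end of the path. Next I go to the saddle point and ask about the same bond. There the structure shows C7-O3 measuring 1.81 Å at the transition state. On that distance, the forecast of 1.95 Å for C7-O3 came out 0.14 Å too long, which counts as a hit.

Now the other bond. At the saddle point I find C7-N8 measuring 1.77 Å. The forecast of 1.85 Å for C7-N8 came out 0.08 Å too long, which counts as a hit. For reference, the path ends with C7-N8 measuring 1.45 Å at the product end of the path.

Lengths are one gauge. Bond orders are another, and I need a convention for them: by bond order is meant the Wiberg bond order in the IAO basis, by charge the IAO charge, at B3LYP-D3(BJ)/def2-SVP. With that settled, the saddle point carries a C7-N8 bond order of 0.53 at the transition state and a C7-O3 bond order of 0.46. The azo bond is worth a look as well, and the calculation assigns it an N8-N2 bond order of 1.67.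

What about the charges on the two ends of the migration? O3 goes from a charge of -0.24 e on O3 at the reactant end of the path to a charge of -0.44 e on O3 at the transition state. N8 goes from a charge of -0.02 e on N8 at the reactant end of the path to a charge of 0.15 e on N8 at the transition state.

How far along is each bond? For the one: C7-N8 stands at 55% of its change in bond order. For its partner: C7-O3 stands at 55% of its change in bond order. Where does that place the saddle point on the path? The blind forecast that the transition state would be late does not hold: the transition state is central.

Only the energy is left. A convention comes before it: energies are given in electronic energy at ωB97M-V/def2-TZVP//B3LYP-D3(BJ)/def2-SVP in the gas phase, unless something else is named, and a barrier is counted from the minimum at the reactant end of the path. Across the whole step the calculation yields a reaction energy of 34.4 kcal/mol in electronic energy between the minima at the two ends of the path at ωB97M-V/def2-TZVP//B3LYP-D3(BJ)/def2-SVP in the gas phase. Then the climb itself. The geometry level alone returns a 48.4 kcal/mol barrier in electronic energy above the minimum at the reactant end of the path at B3LYP-D3(BJ)/def2-SVP in the gas phase. A second functional on the same structures returns a 53.4 kcal/mol barrier in electronic energy above the minimum at the reactant end of the path at M06-2X/def2-TZVP//B3LYP-D3(BJ)/def2-SVP in the gas phase. The value I keep is a 52.4 kcal/mol barrier in electronic energy above the minimum at the reactant end of the path at ωB97M-V/def2-TZVP//B3LYP-D3(BJ)/def2-SVP in the gas phase. As to the height of the climb, the blind forecast of 42.0 kcal/mol for the barrier in electronic energy above the minimum at the reactant end of the path at ωB97M-V/def2-TZVP//B3LYP-D3(BJ)/def2-SVP in the gas phase came out 10.4 kcal/mol too low.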